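Student: How high is the barrier for turning `C=C(C(N)=O)N(N)N` into `C=C1O[C@@]1(N)N(N)N`, and what does the transition state look like?

Let me begin with what a forecaster could see and what stayed hidden. It had the two drawn structures, the list of bonds that change, the method and the medium. It had no energy, no length and no bond order from the calculation.

Here is the step with its labels: `C=[C:2]([C:3](N)=[O:1])[N:5](N)N>>C=[C:2]1[O:1][C@@:3]1(N)[N:5](N)N`. In the reactant N5 is bonded to C2, and C3 carries a double bond to O1. In the product N5 is bonded to C3, and O1 joins C2 and C3 in a three-membered ring. So N5-C3 forms, C2-O1 forms and N5-C2 breaks. The carbon-oxygen bond C3-O1 drops to a single bond. The reacting atoms N5, C2, C3 and O1 make a ring of four atoms at the saddle point.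

Now the reasoning from the structures alone. The forecaster reasoned that the reactant is stabilised by conjugation of the nitrogen and the amide group through the vinyl and carbonyl units, and that the product would keep none of this. It reasoned that the small ring with its exocyclic double bond should be costly, so the reaction was expected to be strongly endothermic. From that the forecaster inferred that the transition state would look like the product, with both new bonds expected to be short and the ring close to shut. The forecaster judged N5 to be a poor leaving group from carbon. The forecaster thought the amide carbonyl a weak electrophile, so it expected no help for either partial event. The barrier should therefore be very high, in the forecaster's view.

Next, what the calculation gives, beginning with geometry. The saddle point shows lengths of 1.59 Å for N5-C3 and 2.18 Å for C2-O1 and 2.16 Å for N5-C2 at the transition state. For the electronic side, bond orders are Wiberg bond orders in the IAO basis and charges are IAO charges, at B3LYP-D3(BJ)/def2-SVP on the data set's geometries. The calculation gives N5-C3 with a bond order of 0.72 at the transition state and C2-O1 with a bond order of 0.34. The bond that breaks appears as N5-C2 with a bond order of 0.31, and the carbonyl bond as C3-O1 with a bond order of 1.21. On how far each new bond has come: N5-C3 has made 76% of its change in bond order, and C2-O1 has made 29% of its change in bond order. For the breaking bond, N5-C2 has made 73% of its change in bond order. Over all of them, the three forming and breaking bonds have made 59% of their change in bond order on average.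

Now the energies need a convention: energies are given in electronic energy at B3LYP-D3/TZVP in the gas phase, unless something else is named, and a barrier is counted from the reactant as the data set optimised it on its own. The energies are the RGD1 data set's own, at B3LYP-D3/TZVP; the set assigned the saddle point to this reaction with a trained classifier and reports no path followed from it at a DFT level; bond orders and charges are ours, at B3LYP-D3(BJ)/def2-SVP on the data set's geometries. The calculation gives a 94.6 kcal/mol barrier in electronic energy at B3LYP-D3/TZVP in the gas phase (above the reactant as the data set optimised it on its own). Between the two sides it gives a 44.3 kcal/mol reaction energy in electronic energy at B3LYP-D3/TZVP in the gas phase (between the molecules of the two sides, each as the data set optimised it on its own). For the way back it gives a reverse barrier of 50.3 kcal/mol in electronic energy at B3LYP-D3/TZVP in the gas phase (above the product as the data set optimised it on its own).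

That leaves the verdicts, item by item. On the height of the barrier: the blind forecast of 56.0 kcal/mol for the barrier in electronic energy at B3LYP-D3/TZVP in the gas phase (above the reactant as the data set optimised it on its own) lies 38.6 kcal/mol under the calculated value. On the nitrogen-carbon bond that forms: the blind forecast of 1.95 Å for N5-C3 at the transition state is 0.36 Å longer than the calculated value. On the ring-closing bond to oxygen: the forecast of 1.85 Å for C2-O1 is 0.33 Å shorter than the calculated value. On the position of the saddle point: the blind forecast that the transition state would be late does not hold: the saddle point is central.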